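In `CC(=O)[C:9]#[N+:5][O-:2]` an acetyl group stands on C9, which is triply bonded to N5; N5 carries a formal positive charge and its neighbour O2 a formal negative charge. In `CC[C:3]#[CH:6]` an ethyl group stands on C3, and C6, the other end of the triple bond, carries one hydrogen. The product as drawn is `CC[c:3]1[o:2][n:5][c:9](C(C)=O)[cH:6]1`. As drawn, from left to right, this step is a 1,3-dipolar cycloaddition of a nitrile oxide to an alkyne. C9 and O2 are the two ends of the three-atom chain C9, N5, O2, and each of them takes up one carbon of the alkyne. Two bonds form: C9-C6 joins the acetyl-bearing carbon to the hydrogen-bearing carbon, and O2-C3 joins the oxygen to the ethyl-bearing carbon. The product is an isoxazole, a five-membered ring of C3, O2, N5, C9 and C6, in which the acetyl group stands on the ring carbon bonded to N5 and the ethyl group on the ring carbon bonded to O2. Its drawing carries no formal charges. C9-N5 and C6-C3, each triple in the reactants, are ring bonds of the product.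

The barriers told here are electronic energies, all at B3LYP-D3(BJ)/def2-SVP; every barrier is taken from the separated molecules; the structures are the gas-phase ones throughout, and a solvent model is laid on them in single-point calculations. For this step the calculation gives a barrier of 4.9 kcal/mol in the gas phase and of 7.4 kcal/mol in a conductor-like polarizable continuum model of acetonitrile: the change of medium shifts the barrier by +2.5 kcal/mol. In the class as counted, 285 steps, the shift of the barrier has +2.0 kcal/mol as its median and +1.1 kcal/mol to +2.9 kcal/mol as the span of eight in ten; this step is one of the counted; it lies within that span. For a further step that belongs to this class, add 2.0 kcal/mol to the value in the gas phase, and the result estimates that step's barrier in the conductor-like model of acetonitrile; the margin that goes with the estimate is 0.9 kcal/mol, the farthest that the span runs from its median; the margin tells how well the one medium's barrier can stand in for the other's, nothing on the continuum model's accuracy. Carried out on this step, the rule gives 4.9 kcal/mol plus 2.0 kcal/mol, that is 6.9 kcal/mol, and the calculation in the conductor-like model of acetonitrile has 7.4 kcal/mol; the gap, 0.5 kcal/mol, lies inside the margin; had nothing been added, 2.5 kcal/mol would lie between the two.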